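Look at the two molecules as drawn before you think about any energy. The azide `C=C[N:5]=[N+:8]=[N-:6]` carries a vinyl group on N5; N8 is the central nitrogen with the positive formal charge, and N6 is the terminal one with the negative formal charge. The alkene `COC[CH:1]=[CH2:3]` has an unsubstituted methylene end, C3, and an inner carbon, C1, which bears the methoxymethyl group. Which atoms meet? The product `C=C[N:5]1[N:8]=[N:6][C@H:1](COC)[CH2:3]1` tells you. N5-C3 forms and N6-C1 forms, so the nitrogen with the vinyl group ends up next to the methylene carbon, and the terminal nitrogen ends up on the carbon with the side chain. C3-C1 drops to a single bond, and so does N5-N8. What does the saddle point look like? The reacting atoms N5, N8, N6, C1 and C3 form a ring of five atoms there.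

Now you need a convention: unless something else is named, an energy here is an electronic energy at B3LYP-D3(BJ)/def2-SVP in the gas phase, and a barrier is counted from the separated molecules. How high is the climb to that ring? At the geometry's own level the calculation gives a 13.5 kcal/mol barrier in electronic energy above the separated molecules at B3LYP-D3(BJ)/def2-SVP in the gas phase. And what lies on the other side? The calculation gives a reaction energy of -33.1 kcal/mol in electronic energy between the separate, relaxed molecules of the two sides at B3LYP-D3(BJ)/def2-SVP in the gas phase.

From here on the structures are left as they were optimised, and only the way their energy is evaluated changes. How much does the number move? Keep the functional and change the basis set. The calculation then gives a 16.9 kcal/mol barrier in electronic energy above the separated molecules at B3LYP-D3(BJ)/def2-TZVP//B3LYP-D3(BJ)/def2-SVP in the gas phase, and going from B3LYP-D3(BJ)/def2-SVP to B3LYP-D3(BJ)/def2-TZVP//B3LYP-D3(BJ)/def2-SVP, in electronic energy in the gas phase, raises the barrier, counted from the separated molecules, by 3.5 kcal/mol. The product side comes out with a reaction energy of -26.8 kcal/mol in electronic energy between the separate, relaxed molecules of the two sides at B3LYP-D3(BJ)/def2-TZVP//B3LYP-D3(BJ)/def2-SVP in the gas phase.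

Next, change the functional. The calculation gives a 16.3 kcal/mol barrier in electronic energy above the separated molecules at PBE0-D3(BJ)/def2-TZVP//B3LYP-D3(BJ)/def2-SVP in the gas phase, and going from B3LYP-D3(BJ)/def2-SVP to PBE0-D3(BJ)/def2-TZVP//B3LYP-D3(BJ)/def2-SVP, in electronic energy in the gas phase, raises the barrier, counted from the separated molecules, by 2.8 kcal/mol. For the whole step you find a reaction energy of -36.2 kcal/mol in electronic energy between the separate, relaxed molecules of the two sides at PBE0-D3(BJ)/def2-TZVP//B3LYP-D3(BJ)/def2-SVP in the gas phase.

One functional remains. Here the calculation gives a 16.7 kcal/mol barrier in electronic energy above the separated molecules at ωB97M-V/def2-SVP//B3LYP-D3(BJ)/def2-SVP in the gas phase, along with a reaction energy of -41.0 kcal/mol in electronic energy between the separate, relaxed molecules of the two sides at ωB97M-V/def2-SVP//B3LYP-D3(BJ)/def2-SVP in the gas phase. As for the shift, going from B3LYP-D3(BJ)/def2-SVP to ωB97M-V/def2-SVP//B3LYP-D3(BJ)/def2-SVP, in electronic energy in the gas phase, raises the barrier, counted from the separated molecules, by 3.2 kcal/mol.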